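`FC(F)[C:6]([O:1][CH2:4][CH:3]=[CH2:7])=[S:5]`

Begin with the ring of six reacting atoms in which the bonds change, O1, C6, S5, C7, C3 and C4, and read the step across: `FC(F)[C:6]([O:1][CH2:4][CH:3]=[CH2:7])=[S:5]>>FC(F)[C:6](=[O:1])[S:5][CH2:7][CH:3]=[CH2:4]`.

The step drawn here, read from left to right, is a [3,3] rearrangement of an O-allylic thiono compound to the S-allylic thiolo compound, drawn as one step.

What is the molecule on the left, `[CH2:7]=[CH:3][CH2:4][O:1][C:6](=[S:5])C(F)F`? You have an allyl thionoester: the allyl group, C4, C3 and C7, hangs on O1 through C4, and S5 is the thione sulfur. And on the right, `[CH2:4]=[CH:3][CH2:7][S:5][C:6](=[O:1])C(F)F`? This is the isomeric allyl thioester: the allyl group hangs on S5 through C7, and O1 is the carbonyl oxygen. Which bonds are new, and which are gone? S5-C7 forms, and O1-C4 breaks. C6-O1 rises to a double bond while S5-C6 drops to a single bond; in the allyl group, C4-C3 rises to a double bond while C3-C7 drops to a single bond. What sits at the reacting atoms? C6 carries a difluoromethyl group, C3 carries one hydrogen, and C4 and C7 are methylene ends with two hydrogens each.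

Both reaction energies are taken between the reactant and the product, each at its lowest located minimum, the reactant side's energy being taken off the product side's; everything here is at B3LYP-D3(BJ)/def2-SVP in the gas phase, the geometries and harmonic frequencies too; in this class one molecule becomes another. For this step the calculation gives a reaction energy of -10.9 kcal/mol in electronic energy and of -11.7 kcal/mol with zero-point energy: its correction is -0.8 kcal/mol. The correction is a change in zero-point energy, the energy that every vibration keeps even at absolute zero: no molecule is gained or lost here, so the correction reflects stiffer or softer vibrations, not more or fewer of them. Leaving the class aside and counting all 14,077 computed steps in which one molecule becomes another, none larger than 26 non-hydrogen atoms, the median of the corrections is 0.0 kcal/mol and four in five fall between -0.9 kcal/mol and +1.8 kcal/mol; without a class to go by, the estimate is the electronic reaction energy itself, give or take 1.8 kcal/mol. In this class by itself 344 steps are counted: a median correction of -0.8 kcal/mol, with four in five from -1.0 kcal/mol to -0.7 kcal/mol; this step's own correction lies inside that range. The finer rule puts the reaction energy with zero-point energy of a further step of the class at its electronic reaction energy less 0.8 kcal/mol, margin 0.2 kcal/mol, that range's farthest reach from its median; what the margin covers is the correction's spread, not the error of a reaction energy. On this step the coarser rule adds nothing: -10.9 kcal/mol against -11.7 kcal/mol computed, 0.8 kcal/mol apart, inside the coarser rule's margin of 1.8 kcal/mol. With the class's median, -10.9 kcal/mol less 0.8 kcal/mol, the estimate for this step, -11.7 kcal/mol, meets the computed value to the tenth; on this step the class's rule is the closer of the two.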